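In the drawn reaction `C[NH:1][C:8](C)(N)[NH:7][CH3:9]>>[H]/[N:7]=[C:8](\C)N.C[NH:1][CH3:9]`, C8 carries a methyl group and three nitrogens: N1, N7 and an unlabelled amino group. The class of this step gathers steps that start from one molecule, drawn from a public data set and recomputed at one level, in each of which, as here, a carbon-nitrogen bond forms, two carbon-nitrogen bonds break and a carbon-nitrogen single bond becomes a double bond. In the steps of one class the same bonds change and the same ones share an atom; the members have at most 10 non-hydrogen atoms. The reactant `C[NH:1][C:8](C)(N)[NH:7][CH3:9]` is a single open-chain molecule, neutral, with single bonds throughout. N1 and N7 each bear one hydrogen and one methyl group, so the two arms on C8 are the same as drawn: each is a methylamino group, and the methyl carbon on N7 is the labelled C9. One molecule gives two products. C9-N7 breaks and C9-N1 forms, so C9 changes nitrogen. C8-N1 breaks as well, which separates N1 from C8, and C8-N7 rises to a double bond. All four changes belong to the same step, and at the saddle point N1, C8, N7 and C9 form a ring of four atoms. On the product side, N1 bears two methyl groups and its hydrogen, which makes dimethylamine, `CNC`. The other product is acetamidine, `[H]/[N:7]=[C:8](\C)N`, where C8 bears the new double bond to N7 beside its methyl and amino groups, and N7 bears one hydrogen. Measured from the minimum at the reactant end of the path, the two barriers share one level, B3LYP-D3(BJ)/def2-SVP, which also gave geometries and harmonic frequencies; the gas counts as ideal, 1 atm, 298.15 K; in this class one molecule passes through the saddle point. A free energy of activation holds more than the electronic barrier: the changes in zero-point energy and thermal enthalpy, and the entropy change times minus the temperature. This step's barrier: 82.0 kcal/mol in electronic energy, 79.2 kcal/mol in free energy; the correction is -2.8 kcal/mol. 156 steps counted for the class: a median correction of -1.9 kcal/mol, four in five between -3.6 kcal/mol and -0.6 kcal/mol; this step's correction lies inside that range. Taking 1.9 kcal/mol off the electronic barrier of each of these steps gave the one in free energy to within 1.7 kcal/mol in at least four cases in five: the margin to keep. On this step the rule predicts 80.1 kcal/mol, the calculation finds 79.2 kcal/mol, 0.9 kcal/mol away, inside the margin.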